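To be made and broken in the step `C[C:9](=O)[CH2:3]N=[C:1]=[CH2:4]>>C[C:9](=O)[CH2:4][C:1]1=N[CH2:3]1`: C3-C1 and C9-C4 are the two new bonds, C3-C9 is the one that is lost, and C4-C1 drops to a single bond. By its class are meant the steps of two public data sets, computed anew, that share its pattern of bonds formed, broken and changed in order between the same elements.

Now the reactant, atom by atom. It is an open chain with no ring anywhere. At one end a methyl group stands on C9, the carbonyl carbon of a ketone; C9 carries its oxygen by a double bond and is joined to the methylene carbon C3. C3 bears two hydrogens and the nitrogen. The nitrogen is double-bonded to C1, and C1 is double-bonded to the terminal methylene carbon C4, so the chain ends in a ketenimine, with two cumulated double bonds from the nitrogen through C1 to C4. C1 bears no hydrogen. No atom carries a formal charge on either side of the arrow.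

So the acetyl unit, C9 with its oxygen and methyl group, changes carbon: it leaves C3 and ends up on C4. The carbonyl group stays intact as drawn, and the methyl group stands outside the list of changing bonds. The bonds of the nitrogen stay as drawn too: single to C3, double to C1. At the saddle point the reacting atoms form a ring of four atoms.

The product has a new three-membered ring of C1, C3 and the nitrogen, closed by C3-C1. C1 now bears the side chain through C4, and C4 holds the acetyl unit; C3 is left with its two hydrogens.

Both barriers are electronic energies in the gas phase, counted from the minimum at the reactant end of the path, on geometries from B3LYP-D3(BJ)/def2-SVP. Between M06-2X/def2-TZVP and ωB97M-V/def2-TZVP this step's barrier moves by +0.5 kcal/mol: from 69.8 kcal/mol to 70.3 kcal/mol. In its class, 256 steps computed alike, the same change comes to +0.8 kcal/mol in the median and to between -0.4 kcal/mol and +2.1 kcal/mol in eight of ten: this step lies inside that span. What to allow for on a next step of this class computed alike: 1.3 kcal/mol around the barrier at M06-2X/def2-TZVP with the class's median added, as in eight of ten or more of these steps. On this step itself 69.8 kcal/mol with the median added gives 70.6 kcal/mol, 0.3 kcal/mol from the 70.3 kcal/mol at ωB97M-V/def2-TZVP: within that allowance; without the median added the miss is 0.5 kcal/mol; this step is itself among the 256 steps counted.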